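The bonds to be broken and made, named by their atom labels, can be read from the drawn reaction: `CC(C)(C)O[C:8]1=[C:1](Cl)[C:9](=[O:10])[C:6](=[O:3])[O:7]1>>CC(C)(C)O[C:8]([C:1](Cl)=[C:9]=[O:10])=[O:7].[C-:6]#[O+:3]`. The step drawn here, read from left to right, is a loss of carbon monoxide from a furan-2,3-dione to an alpha-oxoketene.

Two bonds break, O7-C6 and C6-C9, and no new connection between atoms forms; the other changes are changes of order along bonds already there. The starting material is a five-membered ring of O7, C8, C1, C9 and C6, with one ring oxygen and four ring carbons. C6 carries O3 as a carbonyl oxygen and is bonded to ring oxygen O7 on one side and to C9 on the other. C9 is a ketone carbon with O10 as its carbonyl oxygen, so the ring holds two carbonyl groups on neighbouring carbons. C1 carries the chlorine and is joined to C8 by the one carbon-carbon double bond of the ring. C8 carries a tert-butoxy group through its oxygen and is also bonded to ring oxygen O7.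

Cutting O7-C6 and C6-C9 frees C6 with O3 as carbon monoxide, drawn with a triple bond, a negative carbon and a positive oxygen. C6-O3 rises to a triple bond. The other product is an open chain. O7-C8 rises to a double bond, and C8 is now the carbonyl carbon of a tert-butyl ester. C1-C8 drops to a single bond, and C9-C1 rises to a double bond. C1 keeps its chlorine and now bears C8 and C9. C9 bears just C1 and O10, with a double bond to each. C9-O10 is drawn double on both sides.

Barriers from the reactant at its lowest located minimum, in electronic energy, in the gas phase, on geometries optimised at B3LYP-D3(BJ)/def2-SVP. From B3LYP/def2-SVP to B3LYP-D3(BJ)/def2-SVP this step's barrier goes from 21.9 kcal/mol to 21.5 kcal/mol: by -0.4 kcal/mol. That move has a median of -0.5 kcal/mol in its class (219 steps computed alike) and runs from -1.0 kcal/mol to -0.2 kcal/mol in eight of ten: this step lies inside that span. Between B3LYP/def2-SVP and B3LYP-D3(BJ)/def2-SVP the class's median move is small, -0.5 kcal/mol: on a next step of this class computed alike it is the allowance that counts: 0.5 kcal/mol around the barrier at B3LYP/def2-SVP with the median added, as in eight of ten or more of these steps. On this step itself 21.9 kcal/mol with the median added gives 21.4 kcal/mol, 0.1 kcal/mol from the 21.5 kcal/mol at B3LYP-D3(BJ)/def2-SVP: within that allowance.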